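On seeing `c1(OC2CN(C2)C(=O)[C:2](C)=[CH2:4])ccc(C(=O)c2c(sc3cc(O)ccc23)-c2ccc(O)cc2)cc1.C[N:1]([CH2:7])C>>c1c(ccc(c1)C(=O)c1c(-c2ccc(cc2)O)sc2cc(O)ccc21)OC1CN(C1)C(=O)[C:2](C)[CH2:4][CH2:7][N:1](C)C`, the forecaster thought the radical at C7 would be strongly nucleophilic because the lone pair of N1 would donate into its singly occupied orbital. As drawn, the step is an addition of a carbon radical to the methylene end of an alkene that bears a carbonyl group. What, then, must be asked of the partner? The forecaster reasoned that the alkene would be polarised by the amide carbonyl. Attack at C4 should be open, and it should put the new radical on C2, tertiary and stabilised by the methyl group and the carbonyl. What does that say about the height of the barrier? The forecaster reasoned that a polar match and clear exothermicity would give an early transition state. It argued that the amide would be a weaker acceptor than an ester or a ketone because its nitrogen would donate into the carbonyl. It reasoned that the stabilisation of the radical at C7 would be partly lost on addition, which would keep the barrier from vanishing. The forecaster expected the tighter transition state to lose soft motions between the two partners, which would add to the free energy. An early transition state should also have a long forming bond C4-C7, well beyond a normal single bond.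

What can be read off the drawing alone? One new bond, C4-C7, forms, C4-C2 drops to a single bond, and in the product C2 bears the radical. Everything else has to come from the calculation, and a sceptic asks first what its energies are. Gas-phase free energy (low modes after Grimme, 1 atm and 298 K) is meant, counted from the complex of both partners. The neural network potential OrbMol v2 gave both energies and geometries.

Does the step release energy at all? For the reaction as drawn, the calculation arrives at a reaction energy of -18.1 kcal/mol, between the minima at either end. How high does the transition state stand? This step has a barrier of 4.8 kcal/mol. The blind guess of 7.0 kcal/mol for the barrier lies 2.2 kcal/mol over the calculated value. The start is one located arrangement of the partners, in one conformer, which need not be the lowest.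

Now the geometry, beginning with the drawn double bond. How far has it changed at the saddle point? The optimised structures have C4-C2 of length 1.33 Å at the reactant end, C4-C2 measuring 1.35 Å at the saddle and C4-C2 measuring 1.49 Å at the end of the path. And what of the bond between the radical carbon and its nitrogen, drawn single on both sides? The calculation yields an N1-C7 separation of 1.38 Å at the path's start, N1-C7 measuring 1.36 Å in the transition structure and N1-C7 measuring 1.45 Å at the product end of the path.

One question remains, on the new bond itself. The computed structures show C4-C7 of length 1.55 Å at the path's product end and C4-C7 measuring 2.41 Å in the transition structure. The guess of 2.35 Å for C4-C7 is 0.06 Å shorter than the calculated value. The potential aims to copy ωB97M-V with def2-TZVPD.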